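The question is what barrier each of the four cycloaddition paths from a bromodiene and an arylacetaldehyde shows, and how their transition states differ.

In `Br/[CH:8]=[CH:9]/[CH:4]=[CH2:7]` the bromine sits on C8, one end of the diene chain C8, C9, C4, C7, and the other end, C7, is a bare methylene carbon. In `Brc1ccc(C[CH:2]=[O:1])cc1` the carbonyl carbon C2 carries one hydrogen and a bromobenzyl group, and O1 is the carbonyl oxygen. Each end of the diene can bond to either end of the carbonyl group, and two bonds form on every path.

The ortho pairing, drawn in `Br/[CH:8]=[CH:9]/[CH:4]=[CH2:7].Brc1ccc(C[CH:2]=[O:1])cc1>>Brc1ccc(C[C@@H:2]2[C@H:8](Br)[CH:9]=[CH:4][CH2:7][O:1]2)cc1`, forms C8-C2 and C7-O1, and the bromine-bearing carbon ends up bonded to the benzyl-bearing carbon. The meta pairing, drawn in `Br/[CH:8]=[CH:9]/[CH:4]=[CH2:7].Brc1ccc(C[CH:2]=[O:1])cc1>>Brc1ccc(C[C@@H:2]2[CH2:7][CH:4]=[CH:9][C@@H:8](Br)[O:1]2)cc1`, forms C7-C2 and C8-O1, and the bromine-bearing carbon ends up bonded to the ring oxygen. On all four paths C2-O1 drops to a single bond, C8-C9 and C4-C7 drop to single bonds, and C9-C4 gains double-bond character. Each pairing comes as an endo and an exo path, and in all four the reacting atoms form a ring of six atoms at the transition state. The products are `Brc1ccc(C[C@H]2OCC=C[C@H]2Br)cc1` on the endo ortho path, `Brc1ccc(C[C@@H]2CC=C[C@@H](Br)O2)cc1` on the exo meta path, `Brc1ccc(C[C@H]2OCC=C[C@@H]2Br)cc1` on the exo ortho path and `Brc1ccc(C[C@H]2CC=C[C@@H](Br)O2)cc1` on the endo meta path.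

From these structures one would expect the lone pairs of the bromine to push electron density toward C7. The electrophilic carbonyl carbon C2 should then prefer C7, and the oxygen should close onto C8. The forecaster reasoned that the carbon-carbon bond would run ahead of the carbon-oxygen bond and that bromine would stabilise positive character on C8. The ortho pairing should press the substituted centres C8 and C2 against each other, and both ortho paths should lie clearly above both meta paths. The forecaster thought that the aryl ring could lie over the diene in the endo arrangement and help there. The forecaster expected that endo meta would have the lowest barrier, just below exo meta. The forecaster thought that the benzyl group of endo ortho would be pressed against the bromine on C8, and it judged that exo ortho would lie below endo ortho.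

Here the level is ωB97M-V/def2-TZVP//B3LYP-D3(BJ)/def2-SVP in the gas phase, energies are told in electronic energy and a barrier is measured from the separated molecules, save where something else is named. Concerning the order of the four barriers, the blind forecast that the barriers would rise in the order the endo meta path, the exo meta path, the exo ortho path and the endo ortho path stays open: the calculation does not settle it: in rising order of the barrier in electronic energy above the separated molecules at ωB97M-V/def2-TZVP//B3LYP-D3(BJ)/def2-SVP in the gas phase: the endo meta path, 22.2 kcal/mol, and the endo ortho path, 22.6 kcal/mol, and the exo meta path, 22.9 kcal/mol, and the exo ortho path, 23.2 kcal/mol, about the same. The endo meta path and the endo ortho path lie too close to name a winner. For this pair, the barrier in electronic energy above the separated molecules at ωB97M-V/def2-TZVP//B3LYP-D3(BJ)/def2-SVP in the gas phase of the endo meta path and that of the endo ortho path lie 0.4 kcal/mol apart, which counts as about the same. Within the meta pairing, the barrier in electronic energy above the separated molecules at ωB97M-V/def2-TZVP//B3LYP-D3(BJ)/def2-SVP in the gas phase of the exo meta path and that of the endo meta path lie 0.7 kcal/mol apart, which counts as about the same. Across the four paths the calculation has a range of 1.0 kcal/mol between the lowest and the highest value of the barrier in electronic energy above the separated molecules at ωB97M-V/def2-TZVP//B3LYP-D3(BJ)/def2-SVP in the gas phase in the series.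

Next come the transition states. By bond order is meant the Wiberg bond order in the IAO basis, by charge the IAO charge, at B3LYP-D3(BJ)/def2-SVP. Taking the paths in turn, the two forming bonds have made 42% of their change in bond order on average at the transition state of the endo ortho path, and the transition state of the endo ortho path is central. Next, the two forming bonds have made 40% of their change in bond order on average at the transition state of the exo meta path, and the transition state of the exo meta path is central. Then the two forming bonds have made 42% of their change in bond order on average at the transition state of the exo ortho path, and the transition state of the exo ortho path is central. Finally, the two forming bonds have made 39% of their change in bond order on average at the transition state of the endo meta path, and the transition state of the endo meta path is early.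

On the balance between the two forming bonds, in rising order of the synchronicity at the transition state: the endo meta path, 0.64; the exo meta path, 0.75; the endo ortho path, 0.91, and the exo ortho path, 0.93, about the same. Within the meta pairing, C7-C2 is further along than C8-O1 at the transition state of the endo meta path, and C7-C2 is further along than C8-O1 at the transition state of the exo meta path.

The diene ends and the oxygen can now be set side by side: the calculation shows a charge of -0.22 e on C8 at the transition state of the endo ortho path, a charge of -0.12 e on C7 and a charge of -0.44 e on O1. Beside these stand a charge of -0.29 e on C7 at the transition state of the exo meta path, a charge of -0.06 e on C8 and a charge of -0.46 e on O1. The third set has a charge of -0.22 e on C8 at the transition state of the exo ortho path, a charge of -0.11 e on C7 and a charge of -0.43 e on O1. The fourth set has a charge of -0.28 e on C7 at the transition state of the endo meta path, a charge of -0.08 e on C8 and a charge of -0.48 e on O1.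

Beyond the transition states lie the closed rings, starting with a reaction energy on the endo ortho path of -30.8 kcal/mol in electronic energy between the separate, relaxed molecules of the two sides at ωB97M-V/def2-TZVP//B3LYP-D3(BJ)/def2-SVP in the gas phase. Next stands a reaction energy on the exo meta path of -34.9 kcal/mol in electronic energy between the separate, relaxed molecules of the two sides at ωB97M-V/def2-TZVP//B3LYP-D3(BJ)/def2-SVP in the gas phase. Then comes a reaction energy on the exo ortho path of -31.6 kcal/mol in electronic energy between the separate, relaxed molecules of the two sides at ωB97M-V/def2-TZVP//B3LYP-D3(BJ)/def2-SVP in the gas phase. The fourth ring has a reaction energy on the endo meta path of -32.3 kcal/mol in electronic energy between the separate, relaxed molecules of the two sides at ωB97M-V/def2-TZVP//B3LYP-D3(BJ)/def2-SVP in the gas phase.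

For comparison, the calculation also has a barrier on the endo ortho path of 15.9 kcal/mol in electronic energy above the separated molecules at B3LYP-D3(BJ)/def2-SVP in the gas phase. Beside it stands a barrier on the exo meta path of 17.3 kcal/mol in electronic energy above the separated molecules at B3LYP-D3(BJ)/def2-SVP in the gas phase. Then comes a barrier on the exo ortho path of 16.9 kcal/mol in electronic energy above the separated molecules at B3LYP-D3(BJ)/def2-SVP in the gas phase. The set is completed by a barrier on the endo meta path of 15.7 kcal/mol in electronic energy above the separated molecules at B3LYP-D3(BJ)/def2-SVP in the gas phase.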